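The question is how high the barrier of `Cl[C:9]1=[CH:2][CH:4]=[CH:6]CC1.O=C[C:7]#[C:1]c1ccccc1>>O=C[C:7]1=[C:1](c2ccccc2)[C@@H:6]2CC[C@@:9]1(Cl)[CH:2]=[CH:4]2` stands and what its transition state looks like.

The forecaster thought that the ring would hold the diene C9, C2, C4, C6 in the reactive s-cis arrangement, so no conformational penalty would be paid. It reasoned that the aldehyde would lower the empty orbital of the triple bond, and it expected a favourable pairing with a fairly electron-rich diene. The forecaster judged that the chlorine on C9 would donate weakly but withdraw inductively. The forecaster argued that the chlorine would also stand in the way at the terminus that must bond to C7. The phenyl group on C1 should get in the way too, though it should conjugate with the triple bond. From these points one would expect a barrier somewhat above that of an unsubstituted diene and a small alkyne.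

The forecaster reasoned that the carbon remote from the aldehyde would carry the larger coefficient of the empty orbital, and it concluded that C1 would be that carbon. C6-C1 should therefore be the shorter of the two forming distances. C9-C7 was thought to lag, because it should join the chlorine-bearing terminus to the carbon next to the aldehyde. Both forming bonds should still stretch beyond single-bond lengths, with the alkyne only partly bent. The forecaster concluded that substantial overlap on the shorter bond would place the transition state in the central region.

The step drawn here, read from left to right, is a Diels-Alder reaction with an alkyne as the dienophile.

Turning an acyl group about its bond to the alkyne carbon can give more than one saddle point, and only one of them is given here, so its barrier is not shown to be the lowest; a check of eight reactions of amide, aldehyde, trifluoromethyl ketone and diester alkynes (b3lyp-d3bj with def2-svp, up to five starts each) found two to four, the two lowest about the same in height on six, close on two.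

Partner A is `Cl[C:9]1=[CH:2][CH:4]=[CH:6]CC1`, which bears C2, C4, C6 and C9, and partner B is `O=C[C:7]#[C:1]c1ccccc1`, which bears C1 and C7. As drawn, C9 carries the chlorine and is double-bonded to C2, C4 is double-bonded to C6, and two methylene groups link C6 back to C9 in a ring of six atoms. C7 carries the aldehyde group and C1 the phenyl group, with the triple bond between them. The new bonds are C9-C7 and C6-C1. In the product C2-C4 rises to a double bond, C9-C2 drops to a single bond and C4-C6 drops to a single bond. The triple bond C7-C1 is drawn as a double bond in the product, and C9, C2, C4, C6, C1 and C7 make up a new ring of six atoms.

The answer begins with the geometry of the saddle point. Take the bond that joins C9 to C7. The optimised path shows a C9-C7 distance of 1.53 Å at the product end of the path and a C9-C7 distance of 2.81 Å at the transition state. The forecast of 2.45 Å for C9-C7 turned out 0.36 Å too short. Turning to C6 and C1, the same path shows a C6-C1 distance of 1.52 Å at the product end of the path and a C6-C1 distance of 1.95 Å at the transition state. The forecast of 2.15 Å for C6-C1 turned out 0.20 Å too long.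

How far has each bond come? For this question, the charges are IAO charges and the bond orders are of Wiberg's kind, in the IAO basis. The saddle point has a bond order of 0.13 for C9-C7 at the transition state and a bond order of 0.47 for C6-C1. Among the bonds already present, the same structure has a bond order of 1.32 for C2-C4, a bond order of 1.54 for C9-C2 and a bond order of 1.38 for C4-C6. The former triple bond shows a bond order of 2.24 for C7-C1. C9-C7 has covered 13% of the way to its product bond order, and C6-C1 has covered 48% of the way to its product bond order. On average the two forming bonds stand at 30% of their change in bond order. The calculation also yields a synchronicity of 0.43 at the transition state. The blind forecast that the transition state would be central does not hold: this is an early transition state. Along the path C9-C7 lags behind C6-C1. The path runs in two stages through a single transition state, with no minimum between them.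

Energies come next. What follows is enthalpy at B3LYP-D3(BJ)/def2-SVP in the gas phase, with each barrier counted from the separated molecules, wherever nothing else is named. The separated molecules supply the starting orbitals. Partner A has the HOMO of partner A at -5.9 eV at B3LYP-D3(BJ)/def2-SVP and the LUMO of partner A at -1.1 eV at B3LYP-D3(BJ)/def2-SVP. Partner B has the HOMO of partner B at -7.0 eV at B3LYP-D3(BJ)/def2-SVP and the LUMO of partner B at -2.4 eV at B3LYP-D3(BJ)/def2-SVP. Which pair of frontier orbitals lies closest? The gap from the HOMO of partner A to the LUMO of partner B at B3LYP-D3(BJ)/def2-SVP, 3.5 eV, is smaller than the gap from the HOMO of partner B to the LUMO of partner A at B3LYP-D3(BJ)/def2-SVP, 6.0 eV. As for the charge, partner A has given up 0.22 e of charge at the transition state, and partner B has taken up 0.22 e of charge at the transition state.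

Both molecules must change shape to reach the saddle point, and that has a price. The electronic distortion energy of partner B at B3LYP-D3(BJ)/def2-SVP in the gas phase, 17.8 kcal/mol, is larger than that of partner A, 15.1 kcal/mol. Set against that price is the attraction between the two. The 15.1 kcal/mol of electronic energy to distort partner A, the 17.8 kcal/mol of electronic energy to distort partner B and the electronic interaction energy of -20.0 kcal/mol between them add up to the barrier of 12.9 kcal/mol in electronic energy above the separated molecules at B3LYP-D3(BJ)/def2-SVP in the gas phase.

The step as a whole comes out at a reaction energy of -45.8 kcal/mol in enthalpy between the separate, relaxed molecules of the two sides at B3LYP-D3(BJ)/def2-SVP in the gas phase. What remains is the height of the climb in enthalpy, for which three further estimates stand beside the main one. One of them is a 25.5 kcal/mol barrier in enthalpy above the separated molecules at B3LYP/6-31G(d)//B3LYP-D3(BJ)/def2-SVP in the gas phase. Another is a 19.1 kcal/mol barrier in enthalpy above the separated molecules at M06-2X/6-311+G(d,p)//B3LYP-D3(BJ)/def2-SVP in the gas phase. The third is a 21.1 kcal/mol barrier in enthalpy above the separated molecules at M06-2X/def2-TZVP//B3LYP-D3(BJ)/def2-SVP in the gas phase. The figure to set beside these is a 13.5 kcal/mol barrier in enthalpy above the separated molecules at B3LYP-D3(BJ)/def2-SVP in the gas phase. The blind forecast of 19.0 kcal/mol for the barrier in enthalpy above the separated molecules at B3LYP-D3(BJ)/def2-SVP in the gas phase turned out 5.5 kcal/mol too high.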